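We begin at the reactant end of the path, before any bond has started to change. The step as drawn is `CCOC(=O)[C:7]1=[C:6](C(F)(F)F)[C@H:4]2CC[C@@H:5]1[C:9]2=[O:3]>>CCOC(=O)[C:7]1=[CH:5]CC[CH:4]=[C:6]1C(F)(F)F.[C-:9]#[O+:3]`. As drawn, from left to right, this step is a cheletropic loss of carbon monoxide from a cyclic ketone to a diene.

The starting ketone, `CCOC(=O)[C:7]1=[C:6](C(F)(F)F)[C@H:4]2CC[C@@H:5]1[C:9]2=[O:3]`, is a bridged bicycle, and it pays to walk round it atom by atom. C4 and C5 are the two bridgehead carbons, and three bridges join them. One bridge is the carbonyl carbon C9 alone, with O3 double-bonded to it. Another is the pair of alkene carbons C6 and C7, joined by a double bond. The third is a pair of methylene groups, which stand on neither side of the bond changes. Leave out C9 and a six-membered ring remains: C4, C6, C7, C5 and the two methylene carbons. C9 closes two five-membered rings across it.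

Now the groups. C6 carries the trifluoromethyl group and is bonded to C4. C7 carries the ethyl ester group, attached through its carbonyl carbon, and is bonded to C5. C4 and C5 each carry one hydrogen and one methylene neighbour. The two bridgeheads therefore differ: C4 stands next to the carbon with the trifluoromethyl group, and C5 next to the carbon with the ester. C9 has no substituent beyond O3; its other two bonds go to C4 and C5.

Now the changes. C4-C9 breaks and C5-C9 breaks, and the one-carbon bridge leaves whole with its oxygen. What departs is carbon monoxide, `[C-:9]#[O+:3]`, drawn with a triple bond between C9 and O3, a formal minus charge on C9 and a formal plus charge on O3. In the ring left behind, C4-C6 rises to a double bond, C7-C5 rises to a double bond, and C6-C7 drops to a single bond. The product is the diene `CCOC(=O)[C:7]1=[CH:5]CC[CH:4]=[C:6]1C(F)(F)F`, a six-membered ring with the trifluoromethyl group still on C6 and the ester still on C7, now the two inner carbons of the diene. C4 and C5, drawn as stereocentres in the ketone, each end as an alkene carbon with one hydrogen. How far have C4-C9 and C5-C9 come at the saddle point?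

How far a bond has come means the share that it has made of its change in Wiberg bond order between the path's two ends; energies are electronic, at B3LYP-D3(BJ)/def2-SVP, in the gas phase, counted from the minimum at the reactant end of the path. 31.9 kcal/mol up to the saddle point, +5.2 kcal/mol from end to end of the path. The saddle point in numbers: C4-C9 2.17 Å (bond order 0.35) and C5-C9 2.05 Å (bond order 0.42). 58%: so far, on the mean, the two breaking bonds have come at the saddle point; over 333 steps of the class, computed alike, the median is 58%, and the middle eight tenths run from 56% to 60%: this step lies inside that span. Up to a reaction energy of +28.4 kcal/mol, their median, these steps make up the less uphill half, with saddle points at a median of 57%; the other half at 58%: within a point of each other: in this class the two halves do not part; this step is of the less uphill half. Three classes computed alike, in the order of their median reaction energies, each with that median and with the median of how far the bonds have come at its saddle points: 223 steps of the kind a 1,3-dipolar cycloaddition of a nitrone to an alkyne: -43.3 kcal/mol, 31%; 251 steps of the kind a [2+2] cycloaddition of two ketenes to a 4-alkylidene beta-lactone (the diketene type): -30.8 kcal/mol, 33%; this step's own class, 333 steps: +28.4 kcal/mol, 58%. A next step of this step's class has 2 points to allow for around the class's median: eight of ten or more of its steps keep within that.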